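`COC(=O)[C:9]1=[C:5](c2cccc(C#N)c2)[C@H:6]2O[C@@H:1]1[CH:4]=[CH:2]2`

A methyl ester group sits on C9, and a phenyl ring carrying a cyano group at its meta position sits on C5; these two carbons share a ring double bond and stand next to the bridgehead carbons C1 and C6: `COC(=O)[C:9]1=[C:5](c2cccc(C#N)c2)[C@H:6]2O[C@@H:1]1[CH:4]=[CH:2]2>>COC(=O)[c:9]1[c:5](-c2cccc(C#N)c2)[cH:6]o[cH:1]1.[CH:2]#[CH:4]`. The step drawn here, read from left to right, is a retro-Diels-Alder loss of an alkyne from a 7-oxanorbornadiene to a furan. The reactant is bicyclic. C1 and C6 are its bridgeheads: each carries one hydrogen and is bonded to the bridging oxygen atom. Two carbon bridges join them. C1 is bonded to C9 and C6 to C5, which gives the substituted bridge, with its double bond between C9 and C5. C1 is also bonded to C4 and C6 to C2, which gives the second bridge, with a double bond between C4 and C2 and one hydrogen on each of these carbons. As drawn, the skeleton contains a six-membered carbocycle and two five-membered rings that share the oxygen atom. Two single bonds break, C6-C2 and C1-C4, and both belong to the bridge that carries only hydrogen. No new bond forms between separate atoms as drawn; the other changes are changes of order. C6-C5 and C9-C1 each rise to a double bond, C5-C9 drops to a single bond, and C4-C2 rises to a triple bond. The C2 and C4 unit leaves as acetylene, with one hydrogen on each carbon. New in the other product is the furan ring, whose oxygen is the former bridge, with the ester group on C9, the phenyl ring on C5, and one hydrogen each on C1 and C6. Both barriers are electronic energies in the gas phase, counted from the reactant at its lowest located minimum, on geometries from B3LYP-D3(BJ)/def2-SVP. This step's barrier is 39.7 kcal/mol at B3LYP-D3(BJ)/def2-SVP and 37.1 kcal/mol at B3LYP-D3(BJ)/def2-TZVP: it moves by -2.6 kcal/mol. Of its class 153 steps are computed alike: for them that move has a median of -1.6 kcal/mol, and eight of ten lie between -2.4 kcal/mol and -1.2 kcal/mol: this step lies under the lower end of that span. What to allow for on a next step of this class computed alike: 0.8 kcal/mol around the barrier at B3LYP-D3(BJ)/def2-SVP with the class's median added, as in eight of ten or more of these steps. On this step itself 39.7 kcal/mol with the median added gives 38.1 kcal/mol, 1.0 kcal/mol from the 37.1 kcal/mol at B3LYP-D3(BJ)/def2-TZVP: outside that allowance.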